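Here is what the forecaster saw, and what you see now: `[N:8]([OH:6])=[C:2]1[CH2:1][O:9][CH2:7]1>>[O:9]=[CH2:1].[N:8]#[C:2][CH2:7][OH:6]`. The forecaster thought of one concerted fragmentation straight away. What can you read off the drawing? The left side holds a four-membered ring of C1, O9, C7 and C2, and C2 carries a double bond to N8, which bears the hydroxyl oxygen O6. The right side holds two molecules: formaldehyde, built from C1 and O9, and a chain in which C7 sits between the hydroxyl oxygen and a cyano group made of C2 and N8. So O9-C7, C2-C1 and O6-N8 break, and O6-C7 forms. C1-O9 rises to a double bond, and N8-C2 rises to a triple bond.

How high should such a step be? The forecaster reasoned that opening the four-membered ring would help. It argued that the weak nitrogen-oxygen bond and the strong new triple bond should help as well. It thought that stretching the ring bonds along with the nitrogen-oxygen bond would cost energy. It judged that carrying O6 over to C7 would be geometrically awkward. The forecaster concluded that an unassisted rearrangement of so many bonds would carry a real price, and that the ring opening and the weak bond should take the edge off it.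

Then the lengths. The forecaster expected C2-C1 to be well stretched and still present at the saddle point. The forecaster expected O6-N8 to be less extended, since the forming O6-C7 bond should make up for its cleavage. And the look of the transition state? The forecaster concluded that it would be central, since bond breaking and bond making should balance in a step this strongly downhill.

Now to the calculation, and to the energy. For every figure of that kind, barriers are counted from the minimum at the reactant end of the path; unless something else is named they are given in electronic energy, in the gas phase, at ωB97M-V/def2-TZVP//B3LYP-D3(BJ)/def2-SVP. What does the climb come to? The optimised path gives a barrier in electronic energy above the minimum at the reactant end of the path at ωB97M-V/def2-TZVP//B3LYP-D3(BJ)/def2-SVP in the gas phase that comes to 81.7 kcal/mol. The blind forecast of 52.0 kcal/mol for the barrier in electronic energy above the minimum at the reactant end of the path at ωB97M-V/def2-TZVP//B3LYP-D3(BJ)/def2-SVP in the gas phase was 29.7 kcal/mol too low. The whole step comes out with a -33.9 kcal/mol reaction energy in electronic energy between the minima at the two ends of the path at ωB97M-V/def2-TZVP//B3LYP-D3(BJ)/def2-SVP in the gas phase.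

Turn next to the carbon-carbon ring bond. The ring begins with C2-C1 measuring 1.51 Å at the reactant end of the path, and the saddle point has C2-C1 measuring 1.55 Å at the transition state. The forecast of 2.05 Å for C2-C1 was 0.50 Å too long. What about the oxime end? That end begins with O6-N8 measuring 1.39 Å at the reactant end of the path, and the saddle point has O6-N8 measuring 1.74 Å at the transition state. The forecast of 1.85 Å for O6-N8 was 0.11 Å too long, which counts as a hit.

Now look at C7, where one oxygen leaves and another arrives. The ring oxygen begins with O9-C7 measuring 1.44 Å at the reactant end of the path. At the saddle point you meet O9-C7 measuring 2.29 Å at the transition state and O6-C7 measuring 1.73 Å, on the way to O6-C7 measuring 1.40 Å at the product end of the path.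

Where do the electrons go? A word on terms comes here: by bond order is meant the Wiberg bond order in the IAO basis, by charge the IAO charge, at B3LYP-D3(BJ)/def2-SVP. O9 is the atom to watch, with -0.42 e on O9 at the reactant end of the path and then -0.65 e on O9 at the transition state. Read the same pair on O6: -0.42 e on O6 at the reactant end of the path and then -0.37 e on O6 at the transition state. For the two bonds that gain order, the saddle point has a C1-O9 bond order of 1.18 and an N8-C2 bond order of 1.91.

How far has each bond come? O9-C7 has covered 76% of the way to its product bond order, and O6-C7 has covered 65% of the way to its product bond order. O6-N8 has covered 36% of the way to its product bond order, and C2-C1 has covered 12% of the way to its product bond order. The four forming and breaking bonds have made 47% of their change in bond order on average. Across those four, the saddle point has a synchronicity of 0.67 at the transition state. The blind forecast that the transition state would be central holds: the saddle point is central.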